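The question is how high the barrier of the step `C[S:9]Cc1ccccc1Cl.C[CH2:8][Br:5]>>C[S@@+:9](Cc1ccccc1Cl)[CH2:8]C.[Br-:5]` is, and what that number depends on.

S9 carries a methyl group and a methylene group, and that methylene group is attached to a benzene ring with a chlorine on the neighbouring ring carbon. C8 is a methylene carbon that bears a methyl group and Br5. On the product side S9 bears three carbon groups and a formal positive charge, and Br5 is a separate bromide anion. So S9-C8 forms and C8-Br5 breaks. As drawn, from left to right, this step is a bimolecular alkylation of a sulfide by an alkyl halide to a sulfonium salt.

The forecaster pictured sulfur as a soft and polarizable partner for the carbon electrophile. It reasoned that the benzyl group with its chlorine would withdraw a little electron density from sulfur. The forecaster expected the ethyl group to raise the barrier against a methyl electrophile. Bromide was thought to be a good leaving group that should keep the barrier down. For the reaction energy, the forecaster reasoned that two neutral molecules would give a cation and an anion. It thought the continuum should stabilise both ions. The forecaster expected a step tilted downhill because the new carbon-sulfur bond should be reasonably strong and the bromide should be well solvated.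

In what follows, energies are given in electronic energy at ωB97M-V/def2-TZVP//B3LYP-D3(BJ)/ma-def2-SVP (with p functions on hydrogen) in a conductor-like polarizable continuum model of acetonitrile, unless something else is named, and a barrier is counted from the separated molecules; the geometries were optimised in that medium too. For the saddle point the calculation finds a barrier of 19.7 kcal/mol in electronic energy above the separated molecules at ωB97M-V/def2-TZVP//B3LYP-D3(BJ)/ma-def2-SVP (with p functions on hydrogen) in a conductor-like polarizable continuum model of acetonitrile. On the height of the saddle point, the blind forecast of 24.0 kcal/mol for the barrier in electronic energy above the separated molecules at ωB97M-V/def2-TZVP//B3LYP-D3(BJ)/ma-def2-SVP (with p functions on hydrogen) in a conductor-like polarizable continuum model of acetonitrile was 4.3 kcal/mol too high.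

The same saddle point carries other numbers, and the kind of energy is the first thing to vary. Next on the ladder comes a barrier of 19.6 kcal/mol in electronic energy with zero-point energy above the separated molecules at ωB97M-V/def2-TZVP//B3LYP-D3(BJ)/ma-def2-SVP (with p functions on hydrogen) in a conductor-like polarizable continuum model of acetonitrile. The enthalpy of activation is the enthalpy of the saddle point minus that of the separated molecules: the electronic energy difference plus the zero-point and thermal corrections. The corresponding entry here is a barrier of 20.1 kcal/mol in enthalpy above the separated molecules at ωB97M-V/def2-TZVP//B3LYP-D3(BJ)/ma-def2-SVP (with p functions on hydrogen) in a conductor-like polarizable continuum model of acetonitrile. Free energy enters with a barrier of 29.3 kcal/mol in free energy (harmonic, 1 atm) above the separated molecules at ωB97M-V/def2-TZVP//B3LYP-D3(BJ)/ma-def2-SVP (with p functions on hydrogen) in a conductor-like polarizable continuum model of acetonitrile. Going from electronic energy to free energy (harmonic, 1 atm) at B3LYP-D3(BJ)/ma-def2-SVP (with p functions on hydrogen) in a conductor-like polarizable continuum model of acetonitrile raises the barrier, counted from the separated molecules, by 9.6 kcal/mol. A changed treatment of the low modes yields a barrier of 31.4 kcal/mol in free energy (low modes after Grimme, 1 atm) above the separated molecules at ωB97M-V/def2-TZVP//B3LYP-D3(BJ)/ma-def2-SVP (with p functions on hydrogen) in a conductor-like polarizable continuum model of acetonitrile. The standard state is the final variable of this series, and the harmonic treatment then has a barrier of 27.4 kcal/mol in free energy (harmonic, 1 M) above the separated molecules at ωB97M-V/def2-TZVP//B3LYP-D3(BJ)/ma-def2-SVP (with p functions on hydrogen) in a conductor-like polarizable continuum model of acetonitrile. The low-mode treatment on that standard state has a barrier of 29.5 kcal/mol in free energy (low modes after Grimme, 1 M) above the separated molecules at ωB97M-V/def2-TZVP//B3LYP-D3(BJ)/ma-def2-SVP (with p functions on hydrogen) in a conductor-like polarizable continuum model of acetonitrile.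

The level of theory is the second thing to vary, with the structures kept as they are. On the geometries optimised at B3LYP-D3(BJ)/ma-def2-SVP (with p functions on hydrogen), the saddle point's and those of the minima on both sides, the barrier in electronic energy above the separated molecules in a conductor-like polarizable continuum model of acetonitrile comes to 13.0 kcal/mol at B3LYP-D3(BJ)/ma-def2-SVP (with p functions on hydrogen), 16.5 kcal/mol at PBE0-D3(BJ)/def2-TZVP, 20.2 kcal/mol at ωB97X-D/def2-TZVP and 19.7 kcal/mol at ωB97M-V/def2-TZVP.

Last comes the medium, starting from a calculation with none. Going from the gas phase to a conductor-like polarizable continuum model of acetonitrile at B3LYP-D3(BJ)/ma-def2-SVP (with p functions on hydrogen), both on the geometries optimised in a conductor-like polarizable continuum model of acetonitrile, in electronic energy, lowers the barrier, counted from the separated molecules, by 9.0 kcal/mol. Two further media complete the comparison. Going from the gas phase to a conductor-like polarizable continuum model of dichloromethane at B3LYP-D3(BJ)/ma-def2-SVP (with p functions on hydrogen), both on the geometries optimised in a conductor-like polarizable continuum model of acetonitrile, in electronic energy, lowers the barrier, counted from the separated molecules, by 8.0 kcal/mol. Going from the gas phase to a conductor-like polarizable continuum model of water at B3LYP-D3(BJ)/ma-def2-SVP (with p functions on hydrogen), both on the geometries optimised in a conductor-like polarizable continuum model of acetonitrile, in electronic energy, lowers the barrier, counted from the separated molecules, by 9.2 kcal/mol.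

Where the step leads is the final question. The path closes with a reaction energy in electronic energy between the minima at the two ends of the path at ωB97M-V/def2-TZVP//B3LYP-D3(BJ)/ma-def2-SVP (with p functions on hydrogen) in a conductor-like polarizable continuum model of acetonitrile that comes to -9.3 kcal/mol. Its counterpart has a reaction energy in electronic energy between the minima at the two ends of the path at B3LYP-D3(BJ)/ma-def2-SVP (with p functions on hydrogen) in a conductor-like polarizable continuum model of acetonitrile that comes to -9.1 kcal/mol. The other count gives a reaction energy in electronic energy between the separate, relaxed molecules of the two sides at ωB97M-V/def2-TZVP//B3LYP-D3(BJ)/ma-def2-SVP (with p functions on hydrogen) in a conductor-like polarizable continuum model of acetonitrile that comes to -5.9 kcal/mol. The blind forecast of -3.0 kcal/mol for the reaction energy in electronic energy between the separate, relaxed molecules of the two sides at ωB97M-V/def2-TZVP//B3LYP-D3(BJ)/ma-def2-SVP (with p functions on hydrogen) in a conductor-like polarizable continuum model of acetonitrile was 2.9 kcal/mol too high.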